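Reaction as drawn, for later me: `C[C:7]#[N+:6][O-:5].C[C:1](C)=[CH2:9]>>C[C:7]1=[N:6][O:5][CH2:9][C:1]1(C)C`. C7 carries one methyl group and is triply bonded to N6. N6 has no substituent of its own; its two neighbours are C7 and O5. O5 is terminal and bears a formal negative charge, with the formal positive charge on N6. So `C[C:7]#[N+:6][O-:5]` is acetonitrile oxide, a chain of C7, N6 and O5 with the methyl group at the carbon end. The other partner, `[CH2:9]=[C:1](C)C`, is isobutene. C1 carries two methyl groups and no hydrogen, C9 is a methylene end with two hydrogens, and these two carbons share the double bond.

As drawn, from left to right, this step is a 1,3-dipolar cycloaddition of a nitrile oxide to an alkene.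

Now the bookkeeping. Two bonds form in this step. C7-C1 joins the nitrile oxide carbon to the alkene carbon with the two methyl groups. O5-C9 joins the terminal oxygen to the methylene end. Note the pairing as drawn: carbon goes to the carbon bearing the methyl groups, oxygen to the carbon bearing the hydrogens. C7-N6 drops to a double bond. C1-C9 drops to a single bond. N6-O5 is drawn as a single bond on each side of the arrow, and the product has no formal charges on N6 or O5. No hydrogen moves, and all three methyl groups stay on the carbons that carried them.

The product is `C[C:7]1=[N:6][O:5][CH2:9][C:1]1(C)C`. Its five-membered ring reads C7, N6, O5, C9, C1 and back to C7. Going round it: C7 keeps its methyl group and is double-bonded to N6. N6 and O5 are neighbouring ring atoms with no substituents. C9 keeps its two hydrogens and stands between O5 and C1. C1 is now a ring carbon with two methyl groups, bonded to C9 and C7. That puts the three methyl groups on two neighbouring ring carbons.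

At the saddle point, the reacting atoms C7, N6, O5, C9 and C1 form a ring of five atoms, closed by the two forming bonds C7-C1 and O5-C9.

Counted from the complex of the two partners, the energies are electronic, at B3LYP-D3(BJ)/def2-SVP in the gas phase; how far a bond has come is measured by the share made of its change in Wiberg bond order from end to end of the path. This step's barrier is 19.6 kcal/mol and its reaction energy -34.0 kcal/mol. At the saddle point C7-C1 measures 2.23 Å (bond order 0.30) and O5-C9 measures 2.27 Å (bond order 0.25). 29%: so far, on the mean, the two forming bonds have come at the saddle point; over 1,461 steps of the class, computed alike, the median is 26%, and the middle eight tenths run from 21% to 31%: this step lies inside that span. Cut in two at their median reaction energy, -34.6 kcal/mol, these steps part so: the more downhill half has its saddle points at a median of 24%, the other half at 29%: in this class the bonds have come less far at the saddle points of the more downhill steps; this step is of the less downhill half. Three classes, computed alike and ordered by their median reaction energies, each with that median and, behind it, the median of how far the bonds have come at its saddle points: this step's own class, 1,461 steps: -34.6 kcal/mol, 26%; 165 steps of the kind a hetero-Diels-Alder reaction of a heterodiene with an alkene: -29.0 kcal/mol, 35%; 333 steps of the kind a cheletropic loss of carbon monoxide from a cyclic ketone to a diene: +28.4 kcal/mol, 58%. A next step of this step's class has 5 points to allow for around the class's median: eight of ten or more of its steps keep within that; less far the more downhill that next step is. For steps of this kind the more reliable ωB97M-V/def2-TZVP puts the reaction energy about 10 kcal/mol lower than B3LYP-D3(BJ)/def2-SVP does, which would make it about -44 kcal/mol for this step. At ωB97M-V/def2-TZVP the median reaction energy for this step's class would be about -45 kcal/mol in place of -34.6 kcal/mol.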